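`C[C:2]1(NO)[C:7](=O)[CH:9]1[NH2:3]`

Notes to self on the ring of atoms in which the bonds change. At the saddle point the reacting atoms C2, C7, N3 and C9 form a ring of four. Three of them start out as the ring carbons of the reactant `C[C:2]1(NO)[C:7](=O)[CH:9]1[NH2:3]`: C2 carries a methyl group and the hydroxylamino group, C7 is the carbonyl carbon, C9 carries a hydrogen and the amino nitrogen N3. The fourth atom, N3, hangs outside that carbon ring.

What has to happen to reach `C/[C:2](NO)=[CH:9]\[C:7](=O)[NH2:3]`? The amino nitrogen moves from C9 to the carbonyl carbon: N3-C9 breaks and C7-N3 forms. The carbon ring opens where C7-C2 breaks. C7 stays joined to C9, so the product is an open chain running C2, C9, C7, N3. C2-C9 rises to a double bond, and C7 with its oxygen and N3 ends up as a primary amide group. One bond forms and two break, all in the same step. The whole thing written out is `C[C:2]1(NO)[C:7](=O)[CH:9]1[NH2:3]>>C/[C:2](NO)=[CH:9]\[C:7](=O)[NH2:3]`.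

Questions to carry forward. How high is the barrier for a step that moves a nitrogen across and opens a ring in one go? And how does that number depend on the level it is quoted at?

Setup to keep in mind: the saddle point and the minima on both sides were optimised once, at B3LYP-D3(BJ)/def2-SVP, and the other levels are single points on those structures. Convention for everything below: barriers are counted from the minimum at the reactant end of the path; unless something else is named they are given in electronic energy, in the gas phase, at B3LYP-D3(BJ)/def2-SVP.

Start with the geometry's own level. For this migration the calculation finds a barrier in electronic energy above the minimum at the reactant end of the path at B3LYP-D3(BJ)/def2-SVP in the gas phase that comes to 47.9 kcal/mol. The product end of the path lies at a reaction energy of -53.3 kcal/mol in electronic energy between the minima at the two ends of the path at B3LYP-D3(BJ)/def2-SVP in the gas phase.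

Next, the same level with the dispersion term left off. Here the step has a barrier in electronic energy above the minimum at the reactant end of the path at B3LYP/def2-SVP//B3LYP-D3(BJ)/def2-SVP in the gas phase that comes to 47.8 kcal/mol, and with it comes a reaction energy of -54.1 kcal/mol in electronic energy between the minima at the two ends of the path at B3LYP/def2-SVP//B3LYP-D3(BJ)/def2-SVP in the gas phase. On the dispersion term itself: at B3LYP-D3(BJ)/def2-SVP, in electronic energy, the D3(BJ) dispersion term moves the barrier, counted from the minimum at the reactant end of the path, by 0.1 kcal/mol, which counts as about the same.

Then the third level on the list. The single points there yield a barrier in electronic energy above the minimum at the reactant end of the path at M06-2X/def2-TZVP//B3LYP-D3(BJ)/def2-SVP in the gas phase that comes to 52.1 kcal/mol. For the two ends of the path I note a reaction energy of -49.9 kcal/mol in electronic energy between the minima at the two ends of the path at M06-2X/def2-TZVP//B3LYP-D3(BJ)/def2-SVP in the gas phase. As for the shift against the geometry's own level, going from B3LYP-D3(BJ)/def2-SVP to M06-2X/def2-TZVP//B3LYP-D3(BJ)/def2-SVP, in electronic energy in the gas phase, raises the barrier, counted from the minimum at the reactant end of the path, by 4.2 kcal/mol.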